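What happens to the bonds of this molecule when its ring closes, and how high is the barrier?

Start from the groups at the reacting atoms in `CO[C:4](=[O:3])[N-:8][N+:5]#[C:7]C1OCCO1>>CO[c:4]1[o:3][c:7](C2OCCO2)[n:5][n:8]1`: C4 carries a methoxy group and a double bond to O3, and C7 carries a dioxolane ring, attached through the carbon between that ring's two oxygens. As drawn, from left to right, this step is a ring closure of an N-acyl nitrile imine to a 1,3,4-oxadiazole. The ring closes through the carbonyl oxygen of the alkoxycarbonyl group on nitrogen, not through that group's alkoxy oxygen.

The reactant is an open chain. C4 is bonded to N8, which bears the negative charge; N8 is bonded to N5, which bears the positive charge; and N5 is triply bonded to C7. Along this chain, O3 and C7 stand four bonds apart. The product is a neutral ring of O3, C7, N5, N8 and C4, with its ring bonds drawn aromatic. The new bond is C7-O3, and it closes the ring. C4-O3 drops to a single bond, and N8-C4 gains double-bond character. C7-N5, triple in the reactant, is a double bond in a localised drawing of the product.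

Barriers are told in electronic energy, at B3LYP-D3(BJ)/def2-SVP; every structure stays as optimised in the gas phase; a solvent model changes the energy alone; the zero of every barrier is the reactant at its lowest located minimum. The barrier of this step is 11.4 kcal/mol in the gas phase, 11.8 kcal/mol in a conductor-like polarizable continuum model of acetonitrile; the shift with the change of medium is +0.4 kcal/mol. Taking the 134 counted steps of the class together, the shifts centre on a median of +1.5 kcal/mol, with eight of ten inside +0.6 kcal/mol to +1.9 kcal/mol; this step belongs to those counted and lies below that span. Where a further step of this class comes in, add 1.5 kcal/mol to its barrier in the gas phase to estimate the one in the conductor-like model of acetonitrile; the margin on that is 0.9 kcal/mol, the span's greatest distance from the median; the margin is on the shift alone, not on how true the continuum model is; more than half of the median shift is margin here (0.9 kcal/mol of 1.5 kcal/mol): the direction carries to a further step, the size much less so. Taking this step as the case, 11.4 kcal/mol plus 1.5 kcal/mol is 12.9 kcal/mol; the barrier computed in the conductor-like model of acetonitrile is 11.8 kcal/mol, and that leaves 1.1 kcal/mol, outside the margin; the barrier in the gas phase, left as it is, lies 0.4 kcal/mol from the value computed in the conductor-like model of acetonitrile: nearer than the rule's estimate.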